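Reading `CC(C)C/[N:4]=[C:7](\C)[O:3][C:5](C)=O>>CC(C)C[N:4]([C:5](C)=O)[C:7](C)=[O:3]` from the left: N4 carries an isobutyl group through its methylene end and is double-bonded to C7; C7 also carries a methyl group and O3; O3 links C7 to C5, the carbonyl carbon of an acetyl group, which has its own methyl group and an unlabelled carbonyl oxygen. As drawn, from left to right, this step is a Mumm rearrangement.

The reactant is a single neutral open-chain molecule with no ring anywhere. The drawing fixes the arrangement at the carbon-nitrogen double bond: the isobutyl group and O3 stand on opposite sides of it, and the methyl group on C7 stands on the same side as the isobutyl group. O3 has two carbon neighbours, C7 and C5. N4 has two as well, C7 and the methylene carbon of the isobutyl group. C7 is bonded to both N4 and O3, and it keeps both of them across the step.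

The acetyl group is what changes partner: it leaves O3 and ends up on N4. N4-C5 forms and O3-C5 breaks. C7-O3 rises to a double bond, and C7-N4 drops to a single bond. No hydrogen changes place, and the carbonyl oxygen on C5 stays a carbonyl oxygen.

What is new in the product is a nitrogen with three carbon neighbours, joined by single bonds, and two acetyl groups on it: N4 now bears C5 and C7 beside the isobutyl group, and O3 is now the carbonyl oxygen of C7.

Gas phase, electronic energies, barriers from the reactant at its lowest located minimum; the geometries come from B3LYP-D3(BJ)/def2-SVP. The barrier of this step: 18.3 kcal/mol at B3LYP-D3(BJ)/def2-SVP; 18.2 kcal/mol at B3LYP-D3(BJ)/def2-TZVP; the move, -0.1 kcal/mol. In its class, 96 steps computed alike, the same change comes to -0.1 kcal/mol in the median and to between -0.6 kcal/mol and +0.5 kcal/mol in eight of ten: this step lies inside that span. A small median move, -0.1 kcal/mol: what counts on a next step of this class computed alike is the allowance, 0.6 kcal/mol around the barrier at B3LYP-D3(BJ)/def2-SVP with the median added: it held in eight of ten or more of these steps. For this step the sum is 18.2 kcal/mol and the barrier at B3LYP-D3(BJ)/def2-TZVP 18.2 kcal/mol: 0.0 kcal/mol apart, within the allowance; with nothing added the two barriers lie 0.1 kcal/mol apart; this step is one of the 96 steps counted.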